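How high is the barrier for this step? Before you answer, turn to the drawing and read it label by label: `[Au+:3]<-1(<-[C:5]2N(c3c(cccc3C(C)C)C(C)C)C=CN2c2c(C(C)C)cccc2C(C)C)<-[C:2](#[C:4]1c1c([NH2:1])ccc(S(=O)(=O)N2CCCCC2=O)c1)C>>[Au:3]([C:4]1c2c([NH2+:1][C:2]=1C)ccc(c2)S(N1CCCCC1=O)(=O)=O)<-[C:5]1N(c2c(C(C)C)cccc2C(C)C)C=CN1c1c(C(C)C)cccc1C(C)C`. What sits on the metal? At the start Au3 bears a bis(diisopropylphenyl) imidazolylidene carbene. Arrows mark atoms through which ligands lend electrons to the metal, and neighbouring carbons with arrows are held side-on as one unit. You can read the rest from the labels: C2 and C4 are the alkyne carbons, C2 carries a methyl group, and C4 carries a benzene ring with N1 on the neighbouring ring carbon and, para to N1, a sulfonyl group tied to the nitrogen of a lactam. What kind of step is this? What happens here is the closure of a five-membered ring by a neighbouring heteroatom on a gold-bound alkyne. As the drawing has it, C2-N1 forms, and Au3-C2 breaks. A neural network potential named OrbMol v2 yielded the geometries and energies. The whole is a singly charged cation, taken without a counterion.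

The forecaster was given the structures, the type of step, the method and a remark on the start, and no number. The forecaster reasoned that the strong donor carbene on C5 would hardly change during the step and would temper the alkyne's electrophilicity. Attack by N1 on C2, it judged, needed gold to slip towards C4, with the methyl group helping the cationic character at C2. It took the amine for a poor nucleophile, with the sulfonyl lactam group para to N1 withdrawing its lone pair, and saw that the alkyne had to bend before N1 could reach C2. From this it foresaw a moderate barrier for a gold-activated alkyne. For the end it weighed an aromatic indole ring (a mistake, since N1 has no lone pair left and the new ring is not aromatic) and a strong gold-carbon bond at C4 against an unsolvated charge on an ammonium nitrogen, and settled on mild exothermicity. From the weak nucleophile and the modest driving force, the forecaster judged that the saddle would be somewhat late.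

Now turn to the calculation. OrbMol v2 aims to copy ωB97M-V/def2-TZVPD; a small network trained at this level on similar steps corrected its electronic energies. Where does the count begin? Barriers count from the first minimum, as gas-phase electronic energy. How high, then? The step demands a climb of 16.0 kcal/mol to the saddle point. The barrier is that of a single initial conformer. The forecast of 14.0 kcal/mol for the barrier lay 2.0 kcal/mol too low. And the end of the step? The end lies 2.3 kcal/mol below the start. Zero-point energy is left out of the electronic energies. The guess of -4.0 kcal/mol for end minus start ended up 1.7 kcal/mol too low.

Now go back to the bonds in the drawing. How far has N1 come? At the top of the barrier C2-N1 is 2.24 Å, in the final form 1.52 Å. On C2-N1 in the transition state the forecaster gave 1.98 Å, which is 0.26 Å too short. And gold on C2? Au3-C2 moves from 2.24 Å through 2.68 Å at the top of the barrier to 3.02 Å. The guess of 2.65 Å for Au3-C2 at the transition state turned out 0.03 Å too short. What does gold do on the other alkyne carbon? Au3-C4 is 2.24 Å in the starting form, 2.08 Å at the top of the barrier and 2.04 Å in the final form. The angle Au3-C4-C2 runs from 74° through 104° at the top of the barrier to 126°. And the alkyne itself? At the top of the barrier C4-C2 measures 1.26 Å; it is 1.23 Å in the starting form and 1.33 Å in the final form. What about the carbene? Au3-C5 passes from 2.04 Å through 2.03 Å at the top of the barrier to 2.04 Å. The angle C5-Au3-C4 is 178° both at the top of the barrier and in the final form. What lies beyond this step? Just this one step of the cycle was calculated.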